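`O=[S@@:6](Cc1ccccc1)[O:7][CH2:1][CH:5]=[CH2:4]`

Ring to keep in mind: at the saddle point the reacting atoms S6, O7, C1, C5 and C4 form a ring of five atoms. The reaction as drawn: `O=[S@@:6](Cc1ccccc1)[O:7][CH2:1][CH:5]=[CH2:4]>>O=[S@:6](Cc1ccccc1)([CH2:4][CH:5]=[CH2:1])=[O:7]`. As drawn, from left to right, this step is a [2,3] rearrangement of an allyl sulfinate to an allyl sulfone.

Start with the reactant. S6 carries three groups as drawn: a doubly bonded oxygen with no label, a benzyl group attached through its methylene carbon, and O7 by a single bond. S6 is drawn as a stereocentre. O7 also bears the allyl chain: C1 is the methylene carbon bonded to O7, C5 is the middle carbon with one hydrogen, and C4 is the terminal methylene carbon, joined to C5 by the double bond. C1-O7 breaks and C4-S6 forms, joining sulfur to the terminal carbon of the chain. C4-C5 drops to a single bond, and C5-C1 rises to a double bond. O7-S6 rises to a double bond as well. New in the product: S6 bears two doubly bonded oxygens, the benzyl group and C4, and C1 ends the chain as a terminal methylene carbon.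

The two barriers are taken from the reactant at its lowest located minimum; one level serves throughout, B3LYP-D3(BJ)/def2-SVP in the gas phase, for geometries and harmonic frequencies too; in this class one molecule passes through the saddle point. The energy that vibrations keep at absolute zero, the zero-point energy, differs between starting point and saddle point: that difference is added to the electronic barrier. This step's barrier: 34.2 kcal/mol in electronic energy, 33.1 kcal/mol with zero-point energy; the correction is -1.1 kcal/mol. -1.1 kcal/mol is the median correction over 48 of the class's steps, and -1.4 kcal/mol to -0.9 kcal/mol holds four in five of them; the step told here lies inside that range. On a further step of the class take 1.1 kcal/mol off the electronic barrier and keep a margin of 0.3 kcal/mol: that held in at least four of five counted steps. Checked on this step itself: 33.1 kcal/mol from the rule, 33.1 kcal/mol from the calculation, a distance of 0.0 kcal/mol, inside the margin.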